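Bonds in play in `C[N:1](O)[CH:3](C)[CH:8](N)[OH:5]>>C[N:1](O)[CH:8](N)[CH:3](C)[OH:5]`: C8-N1, C3-O5, C8-O5 and C3-N1. A carbon-nitrogen bond forms, a carbon-oxygen bond forms, a carbon-nitrogen bond breaks and a carbon-oxygen bond breaks: this step and the other members of its class, steps that start from one molecule, taken from two public data sets and computed anew, share this pattern of bonds. The class takes in which changing bonds share an atom and leaves out all else in a structure; in size the members go up to 10 non-hydrogen atoms.

The reactant, `C[CH:3]([CH:8](N)[OH:5])[N:1](C)O`, is an open three-carbon chain, uncharged as drawn. C3 is the middle carbon: it bears a methyl group, one hydrogen and N1, and it is bonded to C8. C8 is the end carbon, and it bears an amino group, one hydrogen and the hydroxyl oxygen O5. N1 bears, beyond C3, a methyl group and a hydroxyl group of its own. The reacting atoms are N1, C3, C8 and O5, and each of them belongs to two of the four changing bonds. C3-N1 breaks and C8-O5 breaks; C8-N1 forms and C3-O5 forms. At the saddle point the reacting atoms form a ring of four atoms. In the product, `C[CH:3]([OH:5])[CH:8](N)[N:1](C)O`, C8 bears N1, the amino group and one hydrogen, which puts two nitrogens on one carbon; C3 bears O5 as its hydroxyl group, along with the methyl group and one hydrogen.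

On geometries from B3LYP-D3(BJ)/def2-SVP throughout: electronic energies in the gas phase, with barriers from the minimum at the reactant end of the path. Between B3LYP/def2-SVP and B3LYP-D3(BJ)/def2-SVP this step's barrier moves by -0.7 kcal/mol: from 87.0 kcal/mol to 86.3 kcal/mol. Among the 107 steps of its class computed alike the median move is -0.2 kcal/mol; between -0.8 kcal/mol and +0.3 kcal/mol lie eight of ten: this step lies inside that span. The class's median move is small, -0.2 kcal/mol, so it is the allowance that counts; the barrier at B3LYP-D3(BJ)/def2-SVP of a next step computed alike is estimated by its barrier at B3LYP/def2-SVP with the class's median added, give or take 0.6 kcal/mol: the sum lay that near in eight of ten or more of the steps counted. Two distances for this step: 0.7 kcal/mol between its barriers at B3LYP/def2-SVP and at B3LYP-D3(BJ)/def2-SVP as they stand, 0.5 kcal/mol once the median is added (86.8 kcal/mol): the latter is within the allowance. The 107 steps counted include this step.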